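Question: for the loss of the amine `CCNC` from `CCN(C)CN`, say which bonds change, follow them along the path, locate the transition state and give the barrier.

Start with the drawn structures, `CC[N:8](C)[CH2:2][NH2:3]>>[NH2+:3]=[CH-:2].CC[NH:8]C`. C2 is a methylene carbon that sits between two nitrogen atoms. On one side is N8, which also carries an ethyl group and a methyl group and bears no hydrogen. On the other side is N3, a primary amino group. H2 is one of the hydrogens on C2. In the products N8 has kept its ethyl and methyl groups and now bears the former H2, and the second fragment holds only C2, N3 and their remaining hydrogens, drawn with a formal negative charge on C2 and a formal positive charge on N3. Reading reactant against products, N8-H2 forms, C2-H2 breaks and C2-N8 breaks. C2, H2 and N8 make up a ring of three atoms at the transition state, and the C2-N3 bond lies outside that ring.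

What would one expect from the structures alone? The forecaster reasoned that H2 should move as a proton onto the lone pair of N8, while the electron pair of the breaking carbon-nitrogen bond should stay on C2 (a mistake: with such a proton transfer that pair leaves with N8, and it is the C2-H2 pair that stays on C2). The forecaster judged this redistribution very unfavourable, so the transition state was expected to look like the products, a late one. On the sequence, the forecaster thought that C2-N8 should stretch ahead of the growth of N8-H2. It reasoned that the stretching would build electron density on C2 (the same mistake, since that bond's electrons are drawn towards N8), would make H2 more acidic and would bring the lone pair of N8 within reach of H2. The hydrogen transfer was then expected to finish in the same motion with no intermediate, so that the path would run in one stage. The forecaster expected a costly transition structure leading to a costly product, and so guessed a high barrier.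

Now the path itself. For everything that comes next, the level is B3LYP-D3(BJ)/def2-SVP in the gas phase and the energies are given in electronic energy, unless something else is named; a barrier is counted from the minimum at the reactant end of the path; in addition, the bond orders are of Wiberg's kind, in the IAO basis.

The place to begin is close to the reactant end, where the distance from H2 to N8 and the two bonds at C2 are the things to look at: at 4% of the stretch of the path in which the bonds change the electronic energy at B3LYP-D3(BJ)/def2-SVP in the gas phase is 22.5 kcal/mol above the minimum at the reactant end of the path, with N8-H2 at 2.24 Å (bond order 0.00), C2-H2 at 1.10 Å (0.95), C2-N8 at 1.80 Å (0.81).

Next, go to the top of the profile and look at the same three contacts again. There, at 51% of that stretch the energy is 65.7 kcal/mol, with N8-H2 at 1.35 Å (bond order 0.31), C2-H2 at 1.22 Å (0.61), C2-N8 at 2.22 Å (0.51).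

Where does the transition state lie? The transition state comes at 51% of the stretch of the path in which the bonds change. On its position, the blind forecast that the transition state would be late does not hold: judged by how far the bond changes have come, the transition state is central.

Do the bonds change one by one? The midpoints can be given bond by bond: C2-N8 is half changed at 50% of the stretch of the path in which the bonds change, C2-H2 is half changed at 53% of that stretch, and N8-H2 is half changed at 54% of that stretch. As to the sequence, the blind forecast that C2-N8 would change before N8-H2 along the path has the numbers leaning in its favour: they put C2-N8 ahead, though not by enough on every measure for a firm call.

The forecast that the path would run in one stage holds: the path has a single stage.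

How high is the climb? The path's own top corresponds to a barrier of 65.7 kcal/mol in electronic energy above the minimum at the reactant end of the path at B3LYP-D3(BJ)/def2-SVP in the gas phase. A single-point energy on the same geometries yields a barrier of 72.6 kcal/mol in electronic energy above the minimum at the reactant end of the path at ωB97M-V/def2-TZVP//B3LYP-D3(BJ)/def2-SVP in the gas phase. For the height, the blind forecast of 65.0 kcal/mol for the barrier in electronic energy above the minimum at the reactant end of the path at B3LYP-D3(BJ)/def2-SVP in the gas phase was 0.7 kcal/mol too low, which counts as a hit.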